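Start with a ring, class: at the transition state of `[CH:4]#[N+:7][O-:5].[CH2:3]=[O:1]>>[CH:4]1=[N:7][O:5][CH2:3][O:1]1` the reacting atoms form a ring of five atoms. Walk round it and you meet C4, N7, O5, C3 and O1. Where do those atoms come from? C4, N7 and O5 belong to `[CH:4]#[N+:7][O-:5]`, while C3 and O1 belong to `[CH2:3]=[O:1]`. Which bonds must form? Two of them: C4-O1 closes one side of the ring and O5-C3 closes the other. O1-C3 drops to a single bond, and C4-N7 drops from a triple to a double bond.

Now make one change. Replace the hydrogen on C4 with a methyl group, and you have `C[C:4]#[N+:7][O-:5]` meeting the same `C=O`. Where does the new group sit? Directly on C4, a ring atom that gains a bond in this step. Everything else stays as it was. That leaves you with three questions. What happens to the barrier? How do the two new bonds stand at each transition state? Where does each reaction end?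

What follows is electronic energy at ωB97M-V/def2-TZVP on geometries from B3LYP-D3(BJ)/def2-SVP in the gas phase wherever nothing else is named, with each barrier counted from the separated molecules. What happens to the barrier, then? Going from the hydrogen member to the methyl member lowers the barrier in electronic energy above the separated molecules at ωB97M-V/def2-TZVP//B3LYP-D3(BJ)/def2-SVP in the gas phase by 4.6 kcal/mol, from 13.2 kcal/mol to 8.6 kcal/mol.

Now look at each transition state in turn, and judge for yourself what you see. Bond orders are Wiberg bond orders in the IAO basis, at B3LYP-D3(BJ)/def2-SVP. The group stands on C4. The bond to ask about next is C4-O1, then O5-C3. How far has each come in the two members? The two members are about the same in the mean share of their change in bond order that the two forming bonds have made, the share of its change in bond order that C4-O1 has made and the share of its change in bond order that O5-C3 has made, all at the transition state. And within the hydrogen member, how do the two compare? At the transition state of the hydrogen member, O5-C3 and C4-O1 are about equally far along. Where on the path do these saddle points stand? The transition state is early in both members. How evenly do the two new bonds change? The synchronicity at the transition state of the methyl member, 0.89, is smaller than that at the transition state of the hydrogen member, 0.97.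

Where does each reaction end? Both end in a ring of five atoms, `C1=NOCO1` for the hydrogen member and `CC1=NOCO1` for the methyl member. What separates the two ends? The reaction energy in electronic energy between the separate, relaxed molecules of the two sides at ωB97M-V/def2-TZVP//B3LYP-D3(BJ)/def2-SVP in the gas phase for the methyl member, -44.1 kcal/mol, is lower than that for the hydrogen member, -41.9 kcal/mol.

Set the pair of barriers you already have beside one more pair, from the geometry's own level: the barrier in electronic energy above the separated molecules at B3LYP-D3(BJ)/def2-SVP in the gas phase for the hydrogen member, 11.7 kcal/mol, is higher than that for the methyl member, 7.6 kcal/mol.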